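I start with what is drawn. The reactant is `C[C:8](C)([N:1]=O)[CH2:2][O:5]N`. C8 is a quaternary carbon. It carries two methyl groups, the nitroso nitrogen N1 and the methylene carbon C2. C2 is bonded to O5, and O5 carries an amino group. N1 and O5 therefore sit on neighbouring carbons.

Now the products: `C[C:8](C)=[CH2:2]` and `N[O:5][N:1]=O`. I go through the bonds one at a time. C8-N1 breaks. C2-O5 breaks. O5-N1 forms. C8-C2 rises to a double bond. Two bonds break and one bond forms. The carbon skeleton leaves as an alkene, and the two heteroatom groups leave joined to each other.

What shape does the saddle point take? The four atoms named above are all that change partners. At the saddle point the reacting atoms form a ring of four atoms: C8, C2, O5 and N1.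

The saddle point and the minima on both sides were optimised at B3LYP-D3(BJ)/def2-SVP. The other two levels are single points on those geometries. Before any energy I fix the convention: barriers are counted from the minimum at the reactant end of the path; unless something else is named they are given in electronic energy, in the gas phase, at B3LYP-D3(BJ)/def2-SVP.

What do I want to know? How high is the barrier of this step? How does the number differ when I read it at another level? I take the shifts ahead of the barriers, and I take the levels by name: the geometry's own level, then the one that carries the same name apart from the D3(BJ) label, then the remaining one.

For the dispersion-free partner, going from B3LYP-D3(BJ)/def2-SVP to B3LYP/def2-SVP//B3LYP-D3(BJ)/def2-SVP, in electronic energy in the gas phase, moves the barrier, counted from the minimum at the reactant end of the path, by 0.2 kcal/mol, which counts as about the same.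

For the remaining level, going from B3LYP-D3(BJ)/def2-SVP to M06-2X/def2-TZVP//B3LYP-D3(BJ)/def2-SVP, in electronic energy in the gas phase, raises the barrier, counted from the minimum at the reactant end of the path, by 18.3 kcal/mol.

Now the barriers themselves, in that order. For this four-atom exchange, the barrier in electronic energy above the minimum at the reactant end of the path in the gas phase, always with the saddle point and the minima on both sides as optimised at B3LYP-D3(BJ)/def2-SVP, comes to 50.2 kcal/mol at B3LYP-D3(BJ)/def2-SVP, 50.4 kcal/mol at B3LYP/def2-SVP and 68.5 kcal/mol at M06-2X/def2-TZVP.

The reaction energies get their own pass, in the same order of levels. At the geometry's own level I find a reaction energy of 15.2 kcal/mol in electronic energy between the minima at the two ends of the path at B3LYP-D3(BJ)/def2-SVP in the gas phase. The second level yields a reaction energy of 13.7 kcal/mol in electronic energy between the minima at the two ends of the path at B3LYP/def2-SVP//B3LYP-D3(BJ)/def2-SVP in the gas phase. The third level yields a reaction energy of 20.0 kcal/mol in electronic energy between the minima at the two ends of the path at M06-2X/def2-TZVP//B3LYP-D3(BJ)/def2-SVP in the gas phase.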